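`CC(C)[N+:8](=[CH2:4])[B-:5](F)(F)[CH2:3]/[CH:9]=[CH:7]/C>>CC(C)[N:8]([CH2:4][C@H:7](C)[CH:9]=[CH2:3])[B:5](F)F`

`C/[CH:7]=[CH:9]/[CH2:3][B-:5](F)(F)[N+:8](C1OCCO1)=[CH2:4]>>C[C@@H:7]([CH2:4][N:8](C1OCCO1)[B:5](F)F)[CH:9]=[CH2:3]`

One class holds both reactions shown: taken from left to right as drawn, either one is a transfer of the allyl group from boron to the imine carbon within the adduct of an allylborane with an imine, over a ring of six, giving an aminoborane.

The single change between the two structures is one group: an isopropyl group in the isopropyl member, a 1,3-dioxolan-2-yl group in the 1,3-dioxolan-2-yl member, whose ring of five atoms is attached through the carbon between its two oxygens. Each left-hand side is one molecule. Its nitrogen N8 has a positive formal charge, a double bond to the methylene carbon C4 and a bond to B5; B5 has a negative formal charge, two fluorines and a butenyl chain that starts at C3 and runs through C9 to C7, which has a methyl group. Each right-hand side is again one molecule, with both formal charges gone: N8 bears B5, which keeps its two fluorines, and C4, which is joined to C7; C7 has the methyl group and a vinyl group made of C9 and C3. In both members C7-C4 forms and C3-B5 breaks. C9-C3 rises to a double bond. C7-C9 drops to a single bond, and N8-C4 drops to a single bond. On each side the changed group stands directly on N8, an atom whose bonds change, and one atom away from C4 and B5; C3, C9 and C7 lie further off.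

Right-hand side less left-hand side, taken between the reactant and the product, each at its lowest located minimum: that is either member's reaction energy; only the level changes; the reaction energies stay electronic and in the gas phase; lower means more negative or less positive, and a lower member is named only where the two differ by more than 1.0 kcal/mol; structures are not part of the comparison: reactants and products are those optimised at B3LYP-D3(BJ)/def2-SVP for both levels.

The isopropyl member has a reaction energy of -22.4 kcal/mol at M06-2X/def2-TZVP, the 1,3-dioxolan-2-yl member one of -27.3 kcal/mol; the difference comes to 4.9 kcal/mol, and the lower value belongs to the 1,3-dioxolan-2-yl member.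

At ωB97M-V/def2-TZVP the isopropyl member shows a reaction energy of -22.6 kcal/mol, the 1,3-dioxolan-2-yl member one of -27.3 kcal/mol; the two differ by 4.7 kcal/mol, with the 1,3-dioxolan-2-yl member the lower.

The 1,3-dioxolan-2-yl member's reaction energy less the isopropyl member's equals the energy of an exchange on paper, in which the 1,3-dioxolan-2-yl member's reaction runs forwards and the isopropyl member's backwards.

The step from M06-2X/def2-TZVP to ωB97M-V/def2-TZVP changes the reaction energy of the isopropyl member by -0.2 kcal/mol and that of the 1,3-dioxolan-2-yl member by 0.0 kcal/mol; that takes the difference from -4.9 kcal/mol to -4.7 kcal/mol: a change of 0.2 kcal/mol.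

From 134 reactions of this class 182 pairs were formed and counted: the median sizes are 0.3 kcal/mol for the shift of a reaction energy and 0.2 kcal/mol for the change of a difference; in eight pairs out of ten the change stays at 0.3 kcal/mol or less; for the 128 pairs that can be ranked at M06-2X/def2-TZVP, the ranking at ωB97M-V/def2-TZVP is the same in 113, reversed in none and too close to call in 15; this pair was itself counted for the class.

For one more pair from the class, take the difference as it stands at M06-2X/def2-TZVP and use that value at ωB97M-V/def2-TZVP: eight pairs out of ten stay within 0.3 kcal/mol; the lower member stays the lower in 113 of 128 pairs that can be ranked; single reaction energies are shifted more, but less than twice as much: 0.3 kcal/mol against 0.2 kcal/mol in the median; the 0.3 kcal/mol reflects how the differences scatter, not how accurate either level is.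

This pair's own difference changes by 0.2 kcal/mol between the two settings, within the rule's 0.3 kcal/mol; the 1,3-dioxolan-2-yl member stays the lower member, at M06-2X/def2-TZVP and at ωB97M-V/def2-TZVP.

How often such an estimate holds was counted on some computed cases of the class; for further cases it may hold less often.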